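Student: How high is the barrier when the hydroxyl and the methoxy group of `C[O:9][CH2:7][C@@H:5](C)[OH:8]` swap places to give `CO[C@@H](C)CO`, and what does the transition state look like?

Tutor: Let us start with somebody who saw only the drawn structures. The forecaster thought at once of a double migration in which two oxygen atoms trade carbons with no intermediate. The forecaster reasoned that neither oxygen would leave easily by itself in a neutral molecule. It reasoned that both migrating groups would have to bridge the same carbon-carbon bond while passing each other. Since both groups are bound through oxygen, the forecaster expected next to no driving force, and it reasoned that the transition state should therefore be central. For the hydroxyl oxygen the forecaster expected its old and its new bond to be stretched beyond a normal single bond and to be almost equal. The forecaster thought the methyl-bearing carbon might grip its oxygens differently, and it guessed the breaking bond to be the slightly shorter of the two. The forecaster argued that two strong carbon-oxygen bonds would be weakened at once with hardly any compensation, so a barrier of the kind that shuts a reaction off was expected.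

Now read the structures yourself. O8 sits on C5, the carbon with the methyl group, and O9 sits on the methylene carbon C7. C5-O8 breaks and C7-O9 breaks. C5-O9 forms and C7-O8 forms. The reacting atoms C5, C7, O8 and O9 make up a ring of four atoms at the transition state.

Take the hydroxyl oxygen and its old bond. The reactant has a C5-O8 distance of 1.42 Å at the reactant end of the path, and the optimised saddle point has a C5-O8 distance of 1.95 Å at the transition state. The forecast of 1.98 Å for C5-O8 came out 0.03 Å too long, which counts as a hit. The new bond of the same oxygen comes next: the saddle point shows a C7-O8 distance of 1.88 Å, on the way to a C7-O8 distance of 1.41 Å at the product end of the path. On this length, the blind forecast of 2.03 Å for C7-O8 at the transition state came out 0.15 Å too long, which counts as a hit. The guess that the breaking bond would be the shorter of the two did not hold, though: C5-O8 is longer than C7-O8 at the transition state. For the methoxy oxygen the same structure has a C7-O9 distance of 1.93 Å and a C5-O9 distance of 2.03 Å.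

How far has each bond come? A word on terms: by bond order is meant the Wiberg bond order in the IAO basis, by charge the IAO charge, at B3LYP-D3(BJ)/def2-SVP. For the two breaking bonds, C5-O8 stands at 62% of its change in bond order at the transition state, and C7-O9 stands at 64% of its change in bond order. For the two forming bonds, C7-O8 stands at 43% of its change in bond order, and C5-O9 stands at 34% of its change in bond order. Over the whole set, the four forming and breaking bonds have made 51% of their change in bond order on average. As to where the saddle point lies on the path, the blind forecast that the transition state would be central holds: this is a central transition state.

That leaves the energy, and a convention goes with it: unless something else is named, an energy here is an electronic energy at M06-2X/def2-TZVP on geometries from B3LYP-D3(BJ)/def2-SVP in the gas phase, and a barrier is counted from the minimum at the reactant end of the path. In the calculation, with the saddle point and the minima on both sides kept as optimised at B3LYP-D3(BJ)/def2-SVP, the barrier in electronic energy above the minimum at the reactant end of the path in the gas phase comes to 87.0 kcal/mol at B3LYP-D3(BJ)/def2-SVP, 89.3 kcal/mol at ωB97M-V/def2-TZVP and 95.2 kcal/mol at M06-2X/def2-TZVP. The blind forecast of 62.0 kcal/mol for the barrier in electronic energy above the minimum at the reactant end of the path at M06-2X/def2-TZVP//B3LYP-D3(BJ)/def2-SVP in the gas phase came out 33.2 kcal/mol too low.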